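`C[N:7]1[C:1](=[O:4])[C:9](=O)[CH:2]=[C:3]1C(F)F`

The bonds to track are N7-C1, C1-C9, N7-C3, C1-O4, C9-C2 and C2-C3, all labelled in `C[N:7]1[C:1](=[O:4])[C:9](=O)[CH:2]=[C:3]1C(F)F>>C/[N:7]=[C:3](\C(F)F)[CH:2]=[C:9]=O.[C-:1]#[O+:4]`. The step drawn here, read from left to right, is a loss of carbon monoxide from a pyrrole-2,3-dione to an imidoylketene.

Start with the reactant, `C[N:7]1[C:1](=[O:4])[C:9](=O)[CH:2]=[C:3]1C(F)F`. It is a five-membered ring of N7, C1, C9, C2 and C3. N7 carries a methyl group and is bonded to both C1 and C3, which gives the nitrogen three single bonds as drawn. C1 is a carbonyl carbon, with O4 double-bonded to it. C9, its neighbour in the ring, is a second carbonyl carbon, and its oxygen has no label. The two carbonyl groups are adjacent. C2 carries one hydrogen and is double-bonded to C3. C3 carries the difluoromethyl group outside the ring and is bonded to N7.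

Two bonds break: N7-C1 and C1-C9. Both sit on C1. That carbon ends up with O4 as its sole neighbour, and the ring is gone. No pair of atoms acquires a bond that it lacks in the reactant, and the other four changes are changes of order along connections already drawn. C1-O4 rises to a triple bond. The small product is `[C-:1]#[O+:4]`, drawn with a formal minus charge on C1 and a formal plus charge on O4.

The other product is the open chain `C/[N:7]=[C:3](/[CH:2]=[C:9]=O)C(F)F`. N7-C3 rises to a double bond. C2-C3 drops to a single bond. C9-C2 rises to a double bond. C9 now bears two double bonds, one to C2 and one to its oxygen. N7 keeps its methyl group, C3 its difluoromethyl group and C2 its hydrogen.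

Both barriers count from the reactant at its lowest located minimum, at B3LYP-D3(BJ)/def2-SVP in the gas phase, with geometries and harmonic frequencies of that level; in this class one molecule passes through the saddle point. Zero-point energy is what a molecule's vibrations keep at absolute zero; a barrier takes in its change from starting point to saddle point. The barrier goes from 44.3 kcal/mol in electronic energy to 40.7 kcal/mol with zero-point energy: by -3.6 kcal/mol. In the 176 reactions counted for this class the median correction is -3.5 kcal/mol, four in five from -3.7 kcal/mol to -3.2 kcal/mol. For a further reaction of the class: its electronic barrier less 3.5 kcal/mol, margin 0.3 kcal/mol: enough in at least four of five counted reactions. Here: 44.3 kcal/mol less 3.5 kcal/mol leaves 40.8 kcal/mol, against 40.7 kcal/mol computed: 0.1 kcal/mol apart, inside the margin.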